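`C[S@:6](=[O:7])[CH2:5][CH2:9]C(F)(F)F>>C[S:6][OH:7].FC(F)(F)[CH:9]=[CH2:5]`

`C=C[CH2:9][CH2:5][S@:6](C)=[O:7]>>C=C[CH:9]=[CH2:5].C[S:6][OH:7]`

One class holds both reactions shown: taken from left to right as drawn, either one is a sulfoxide syn elimination.

The 3,3,3-trifluoropropyl member and the but-3-enyl member share one reacting unit: a sulfoxide whose S6 bears a methyl group and O7, with S6 bonded to the methylene carbon C5, C5 bonded to C9, and H9 on C9. Each left-hand side is this one molecule; each right-hand side is two molecules. One of the two is common to both reactions: a methyl group on S6, S6 bonded to O7, and O7 bonded to the former H9. The other holds C5 and C9 in an alkene. On the right-hand side the H9-O7 bond is new, and the H9-C9 and C5-S6 bonds are gone; C9-C5 rises to a double bond, and S6-O7 drops to a single bond. The changed group sits on C9, an atom whose bonds change, on both sides. In the 3,3,3-trifluoropropyl member it is a trifluoromethyl group, and the alkene is an ethene bearing that group. In the but-3-enyl member it is a vinyl group, and the alkene is a diene.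

A difference of 1.0 kcal/mol or less is too close to call; above that, the lower reaction energy is the more negative or less positive one; neither the kind of energy nor the level changes: each number is an electronic reaction energy at B3LYP-D3(BJ)/def2-SVP; a reaction energy is, for both members, the difference between the separate, relaxed molecules of the two sides, left-hand side subtracted from right-hand side; the same structures, those optimised in the gas phase, are used in both media.

For the reaction energy in the gas phase the calculation returns 14.9 kcal/mol for the 3,3,3-trifluoropropyl member and 7.2 kcal/mol for the but-3-enyl member; the two differ by 7.7 kcal/mol, with the but-3-enyl member the lower.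

The 3,3,3-trifluoropropyl member has a reaction energy of 15.7 kcal/mol in a conductor-like polarizable continuum model of toluene, the but-3-enyl member one of 7.8 kcal/mol; the difference comes to 7.9 kcal/mol, and the lower value belongs to the but-3-enyl member.

Subtracting the 3,3,3-trifluoropropyl member's reaction energy from the but-3-enyl member's gives the energy of a formal exchange: the but-3-enyl member's reaction forwards, the 3,3,3-trifluoropropyl member's backwards.

Between the gas phase and the conductor-like model of toluene the shifts in reaction energy are +0.8 kcal/mol for the 3,3,3-trifluoropropyl member, +0.6 kcal/mol for the but-3-enyl member; that takes the difference from -7.7 kcal/mol to -7.9 kcal/mol: a change of 0.2 kcal/mol.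

From 69 reactions of this class 74 pairs were formed and counted: a pair's difference changes by a median of 0.5 kcal/mol, against 0.3 kcal/mol for a reaction energy alone, both as sizes; in eight pairs out of ten the change is 0.9 kcal/mol or less; a lower member is named in the gas phase in 47 pairs; in the conductor-like model of toluene that member stays lower in 44, gives way in none, and the call is too close in 3; this pair was itself counted.

On a further pair from this class, the difference in the gas phase is kept as the estimate in the conductor-like model of toluene, with 0.9 kcal/mol either way covering eight cases out of ten; the lower member stays the lower in 44 of 47 pairs that can be ranked; in this class one reaction energy alone shifts no more than a difference changes: 0.3 kcal/mol against 0.5 kcal/mol in the median; whether the continuum model is right in itself, these counts do not say.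

In this pair the difference changes by 0.2 kcal/mol, within the rule's 0.9 kcal/mol; in the gas phase as in the conductor-like model of toluene, the lower reaction energy belongs to the but-3-enyl member.

How often such an estimate holds was counted on some computed cases of the class; for further cases it may hold less often.

The def2-SVP basis is too small for the bonds of oxidised sulfur. B3LYP-D3(BJ)/def2-SVP puts the gas-phase reaction energies too low: on the same geometries ωB97M-V/def2-TZVP gives +21.5 kcal/mol for the 3,3,3-trifluoropropyl member and +15.3 kcal/mol for the but-3-enyl member.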